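`O=C(c1cccc([C:6]#[N+:1][S-:7])c1)C(F)(F)F.C[CH:3]=[CH2:2]`

Which bonds have to be made and broken at C6, C2, S7 and C3 in `O=C(c1cccc([C:6]#[N+:1][S-:7])c1)C(F)(F)F.C[CH:3]=[CH2:2]>>C[C@H:3]1[S:7][N:1]=[C:6](c2cccc(C(=O)C(F)(F)F)c2)[CH2:2]1`?

As drawn, from left to right, this step is a 1,3-dipolar cycloaddition of a nitrile sulfide to an alkene.

Two bonds form: C6-C2 and S7-C3. No bond breaks outright. C2-C3, the double bond of the alkene, drops to a single bond. C6-N1 is drawn as a triple bond on the left and as a double bond on the right.

What, then, is each molecule on the left? The first, `O=C(c1cccc([C:6]#[N+:1][S-:7])c1)C(F)(F)F`, is a benzene ring with two substituents in a meta relation. One is the nitrile sulfide unit: C6 stands on the ring and is triply bonded to N1, which carries a formal positive charge, and N1 is bonded to S7, which carries a formal negative charge. The other substituent is a ketone carbonyl group whose carbon bears a trifluoromethyl group. The second molecule, `[CH2:2]=[CH:3]C`, is propene. C2 is its methylene end, and C3 bears one hydrogen and the methyl group.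

What stands on the right? The product, `C[C@@H:3]1[CH2:2][C:6](c2cccc(C(=O)C(F)(F)F)c2)=[N:1][S:7]1`, is a single molecule built on a five-membered ring, which runs through C3, S7, N1, C6 and C2. It is drawn with no formal charges.

What sits at the reacting atoms in this ring? C6 bears the benzene ring. C2 bears two hydrogens. C3 bears the methyl group and one hydrogen, and it is a stereocentre, drawn with one defined configuration. S7 carries no substituent.

Each reaction energy is taken between the separate, relaxed molecules of the two sides; both levels are run on one set of geometries, from B3LYP-D3(BJ)/def2-SVP; the energies are electronic, in the gas phase. This step's reaction energy is -47.6 kcal/mol at B3LYP-D3(BJ)/def2-SVP and -55.3 kcal/mol at ωB97M-V/def2-TZVP: a shift of -7.7 kcal/mol. Over 792 counted steps of this class, the median shift is -7.6 kcal/mol, with eight of ten between -9.4 kcal/mol and -6.3 kcal/mol; among those counted, this step lies inside that span. With a further step of this class in hand, take 7.6 kcal/mol off the value at B3LYP-D3(BJ)/def2-SVP, and the result estimates its reaction energy at ωB97M-V/def2-TZVP, with a margin of 1.8 kcal/mol, as far as that span reaches from the median; what the margin covers is the shift's spread among the counted steps, not the error of either level. On this step: -47.6 kcal/mol less 7.6 kcal/mol gives -55.2 kcal/mol, where ωB97M-V/def2-TZVP gives -55.3 kcal/mol; the difference, 0.1 kcal/mol, is inside the margin.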